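The groups at the reacting atoms can be read off the reaction as drawn: `COC(=O)[N-:6][N+:5](C)=[CH2:3].C[Se][CH:1]=[CH2:8]>>COC(=O)[N:6]1[N:5](C)[CH2:3][C@@H:1]([Se]C)[CH2:8]1`. The step drawn here, read from left to right, is a 1,3-dipolar cycloaddition of an azomethine imine to an alkene. The first molecule, `[CH2:3]=[N+:5](C)[N-:6]C(=O)OC`, presents a chain of three reacting atoms, N6, N5 and C3. N6 carries the formal negative charge and a methoxycarbonyl group, whose carbonyl carbon is bonded directly to N6. N5 carries the formal positive charge and a methyl group, and it is double-bonded to C3, a methylene end with two hydrogens and no other substituent. The second molecule, `[CH2:8]=[CH:1][Se]C`, has its double bond between C1 and C8. C1 bears one hydrogen and a selenium atom, which in turn carries a methyl group. C8 is a plain methylene end. Two bonds form in this step. C3-C1 forms between the methylene end of the first molecule and the selenium-bearing carbon of the second. N6-C8 forms between the negatively charged nitrogen and the methylene end of the alkene. In the same step, C3-N5 drops to a single bond and C1-C8 drops to a single bond. The transition state of this step has the exo shape. The product, `COC(=O)[N:6]1[CH2:8][C@H:1]([Se]C)[CH2:3][N:5]1C`, is neutral at both nitrogens and contains a new five-membered ring made of N6, N5, C3, C1 and C8. In that ring, N6 bears the methoxycarbonyl group, N5 the methyl group, and C1, a stereocentre as drawn, the selenium atom with its methyl group and one hydrogen. The geometries come from B3LYP-D3(BJ)/def2-SVP; the barriers, electronic energies in the gas phase, count from the separated molecules. 2.7 kcal/mol at B3LYP-D3(BJ)/def2-SVP, 7.4 kcal/mol at B3LYP-D3(BJ)/def2-TZVP: this step's barrier moves by +4.7 kcal/mol between the two. Its class, 95 steps computed alike, has a median of +4.2 kcal/mol for that change, with eight of ten from +3.5 kcal/mol to +5.0 kcal/mol: this step lies inside that span. What to allow for on a next step of this class computed alike: 0.8 kcal/mol around the barrier at B3LYP-D3(BJ)/def2-SVP with the class's median added, as in eight of ten or more of these steps. Held against this step: the sum, 6.9 kcal/mol, lies 0.5 kcal/mol from the barrier at B3LYP-D3(BJ)/def2-TZVP, 7.4 kcal/mol: inside the allowance.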